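Student: How high is the barrier for this step, and what do people mean by "the barrier" when several numbers are quoted for one saddle point?

Tutor: Look first at what sits on the reacting atoms in `O=[C:9]1[C@@H:6]2[C@@H](c3ncco3)C[C@@H:2]([CH:1]=[CH:8]2)[O:7]1>>O=[C:9]=[O:7].c1coc([C@H]2C[CH:2]=[CH:1][CH:8]=[CH:6]2)n1`. C9 is the lactone carbonyl carbon, bonded to C6 and to the ring oxygen O7, and O7 sits on C2. Three two-atom bridges join C6 and C2: C9 with O7, the alkene carbons C8 and C1, and a third bridge of a methylene and the carbon that carries the oxazole ring. That carbon is a neighbour of C6, and the methylene is a neighbour of C2.

The drawing also says what must change. C6-C9 and C2-O7 break, and C9 leaves with O7 as carbon dioxide, in which O7-C9 rises to a double bond. In the ring that remains, C1-C2 and C6-C8 each rise to a double bond, and C8-C1 drops to a single bond.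

The step drawn here, read from left to right, is a retro-Diels-Alder loss of carbon dioxide from the bicyclic adduct of a 2-pyrone and an alkene.

From the structures alone, a forecaster reasoned that an oxazole ring on a saturated carbon outside the reacting atoms would hardly act. It judged that this step would need heating and that much bond breaking should mark the transition state. It reasoned that carbon dioxide and a conjugated diene would pay for the two sigma bonds lost, and it expected a downhill electronic energy change.

Now for the height itself. A barrier means something once four things are named: the kind of energy, the zero, the level and the medium. Unless the sentence names something else, read every energy as electronic energy at ωB97M-V/def2-TZVP on geometries from B3LYP-D3(BJ)/def2-SVP in the gas phase and every barrier as measured from the reactant at its lowest located minimum. For this saddle point, the calculation gives a 38.4 kcal/mol barrier in electronic energy above the reactant at its lowest located minimum at ωB97M-V/def2-TZVP//B3LYP-D3(BJ)/def2-SVP in the gas phase. The blind forecast of 31.0 kcal/mol for the barrier in electronic energy above the reactant at its lowest located minimum at ωB97M-V/def2-TZVP//B3LYP-D3(BJ)/def2-SVP in the gas phase proved 7.4 kcal/mol too low.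

Now to your second point. Keep the geometries, change only the level, and the same saddle point carries other numbers. Level after level on the same structures (the saddle point and the minima on both sides, from B3LYP-D3(BJ)/def2-SVP), the barrier in electronic energy above the reactant at its lowest located minimum in the gas phase reads 31.4 kcal/mol at B3LYP-D3(BJ)/def2-SVP, 35.4 kcal/mol at ωB97X-D/6-311+G(d,p), 38.5 kcal/mol at ωB97X-D/def2-SVP, 36.3 kcal/mol at ωB97X-D/def2-TZVP and 38.4 kcal/mol at ωB97M-V/def2-TZVP. Each of these can be set against the level that made the geometries. Taking them one by one, going from B3LYP-D3(BJ)/def2-SVP to ωB97X-D/6-311+G(d,p)//B3LYP-D3(BJ)/def2-SVP, in electronic energy in the gas phase, raises the barrier, counted from the reactant at its lowest located minimum, by 4.0 kcal/mol. Next, going from B3LYP-D3(BJ)/def2-SVP to ωB97X-D/def2-SVP//B3LYP-D3(BJ)/def2-SVP, in electronic energy in the gas phase, raises the barrier, counted from the reactant at its lowest located minimum, by 7.1 kcal/mol. Likewise, going from B3LYP-D3(BJ)/def2-SVP to ωB97X-D/def2-TZVP//B3LYP-D3(BJ)/def2-SVP, in electronic energy in the gas phase, raises the barrier, counted from the reactant at its lowest located minimum, by 4.9 kcal/mol.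

That leaves the place where the step leads.

The step has a reaction energy that comes to -6.3 kcal/mol in electronic energy between the minima at the two ends of the path at B3LYP-D3(BJ)/def2-SVP in the gas phase. It also has a reaction energy that comes to -3.5 kcal/mol in electronic energy between the minima at the two ends of the path at ωB97M-V/def2-TZVP//B3LYP-D3(BJ)/def2-SVP in the gas phase. The calculation adds a reaction energy that comes to -0.9 kcal/mol in electronic energy between the separate, relaxed molecules of the two sides at ωB97M-V/def2-TZVP//B3LYP-D3(BJ)/def2-SVP in the gas phase. The blind forecast of -12.0 kcal/mol for the reaction energy in electronic energy between the separate, relaxed molecules of the two sides at ωB97M-V/def2-TZVP//B3LYP-D3(BJ)/def2-SVP in the gas phase proved 11.1 kcal/mol too low.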